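Which groups sit on the reacting atoms? Read them off the reaction as drawn, `COC(=O)C[C:3]#[N+:5][N-:6]/[CH:2]=[CH:8]/C>>COC(=O)C[C:3]1=[N:5][N:6]=[CH:2][C@@H:8]1C`. As drawn, from left to right, this step is a 1,5-electrocyclisation of an N-vinyl nitrile imine. What sits at C3? You find a methylene carrying the methyl ester group, and C3 itself is the carbon end of a triple bond to N5. N5 bears a formal positive charge, and its neighbour N6 bears a formal negative charge. N6 is joined to the vinyl carbon C2. At the far end of the vinyl unit stands C8, which carries a methyl group and one hydrogen, and C2-C8 is drawn as a trans double bond. What stands on the right? You have a neutral five-membered ring of C3, N5, N6, C2 and C8, with the two nitrogens next to each other. Which bond is new? C3-C8 forms and closes that ring, and no connection between atoms is gone. C2-C8 drops to a single bond, and N6-C2 rises to a double bond. C3-N5 is triple on the left and double on the right. C8 is now a ring carbon and a stereocentre, drawn with one configuration, and it holds its methyl group and its hydrogen. The geometries come from B3LYP-D3(BJ)/def2-SVP and stay the same at both levels; the comparison is of electronic energies in the gas phase; a reaction energy is the difference between the reactant and the product, each at its lowest located minimum. The reaction energy of this step is -38.8 kcal/mol at B3LYP-D3(BJ)/def2-SVP, -51.5 kcal/mol at ωB97M-V/def2-TZVP; that is a shift of -12.7 kcal/mol. Over 153 counted steps of this class, the median shift is -11.4 kcal/mol and eight of ten fall between -12.7 kcal/mol and -10.4 kcal/mol; this step is among those counted and lies at the lower end of that span. As to a further step of the class, the class's rule gives that step's reaction energy at ωB97M-V/def2-TZVP as the one at B3LYP-D3(BJ)/def2-SVP less 11.4 kcal/mol, with a margin of 1.3 kcal/mol (how far that span reaches from its median); the margin tells how well the one level can stand in for the other in this class, not how accurate either is. For this step the rule yields -38.8 kcal/mol less 11.4 kcal/mol, that is -50.2 kcal/mol; the calculation at ωB97M-V/def2-TZVP has -51.5 kcal/mol; the two values lie 1.3 kcal/mol apart, inside the margin; if the 11.4 kcal/mol is left out, the gap comes to 12.7 kcal/mol.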